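`COC(=O)C[C:2]#[N+:8][S-:6].C[CH:7]=[CH2:5]>>COC(=O)C[C:2]1=[N:8][S:6][C@H:7](C)[CH2:5]1`

`COC(=O)C[C:2]#[N+:8][S-:6].NC(=O)[CH:7]=[CH2:5]>>COC(=O)C[C:2]1=[N:8][S:6][C@H:7](C(N)=O)[CH2:5]1`

The two reactions shown share their class: either one, taken from left to right as drawn, is a 1,3-dipolar cycloaddition of a nitrile sulfide to an alkene.

The single change between the two structures is the group on C7: a methyl group in the methyl member, a carbamoyl group in the carbamoyl member, joined to C7 through its carbonyl carbon. The left-hand side of each reaction holds two molecules. One is the nitrile sulfide `COC(=O)C[C:2]#[N+:8][S-:6]`, common to both members, with a chain ending in the methyl ester on C2, a triple bond C2-N8, a formal positive charge on N8 and a formal negative charge on S6. The other is an alkene with a methylene end C5 and a substituted end C7: `C[CH:7]=[CH2:5]` in the methyl member, `NC(=O)[CH:7]=[CH2:5]` in the carbamoyl member. The right-hand side of each reaction is one molecule with a five-membered ring of three carbons, one nitrogen and one sulfur. Two bonds form in both members, C2-C5 and S6-C7, and these close the ring. C5-C7 drops to a single bond. C2-N8 stands as a double bond on the right-hand side, and the formal charges on N8 and S6 are gone. No bond is broken outright. The changed group sits directly on C7 on each side: on the left on a carbon of the alkene double bond, on the right on the ring carbon bonded to S6 and C5.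

Both reaction energies are defined alike: the difference between the separate, relaxed molecules of the two sides, with the left-hand side subtracted; reactants and products keep their gas-phase structures, and the solvent model is applied to these in a single-point calculation; the reaction energies compared are electronic ones, from the single level B3LYP-D3(BJ)/def2-SVP; two reaction energies within 1.0 kcal/mol of each other are too close to call; otherwise the more negative one is named as the lower. In the gas phase the reaction energy of the methyl member is -49.0 kcal/mol and that of the carbamoyl member -49.4 kcal/mol, 0.4 kcal/mol from each other: no lower member is named. The methyl member's reaction energy in a conductor-like polarizable continuum model of toluene amounts to -47.5 kcal/mol, the carbamoyl member's to -46.1 kcal/mol; the methyl member's reaction energy is the lower of the two, by 1.4 kcal/mol. On paper, the carbamoyl member's reaction forwards and the methyl member's backwards add up to an exchange, whose energy is the carbamoyl member's reaction energy less the methyl member's. The methyl member's reaction energy shifts by +1.5 kcal/mol between the gas phase and the conductor-like model of toluene; the carbamoyl member's shifts by +3.3 kcal/mol; the difference was -0.4 kcal/mol and becomes +1.4 kcal/mol: a change of 1.8 kcal/mol. In this class, where 1,131 pairs of 621 reactions are counted, the median shift of a reaction energy is 1.4 kcal/mol in size, the median change of a difference 0.4 kcal/mol; eight in ten differences change by 0.8 kcal/mol or less; for the 879 pairs that can be ranked in the gas phase, the ranking in the conductor-like model of toluene is the same in 854, reversed in 1 and too close to call in 24; this pair was itself counted. For a pair of the class that was not counted, take the difference as it stands in the gas phase and use that value in the conductor-like model of toluene: eight pairs out of ten stay within 0.8 kcal/mol; the ranking is kept in 854 of 879 ranked pairs; for a single reaction energy the median shift is 1.4 kcal/mol, two times the difference's 0.4 kcal/mol or more; whether the continuum model is right in itself, these counts do not say. In this pair the difference changes by 1.8 kcal/mol, outside the rule's 0.8 kcal/mol; and a ranking is possible in the conductor-like model of toluene (the methyl member lower) but not in the gas phase.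

How often such an estimate holds was counted on some computed cases of the class; for further cases it may hold less often.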